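Reading `C[C:1](/[CH:2]=[C:7](/c1ccccn1)[CH:3]=[CH2:4])=[C:5]=O>>C[C:1]1=[CH:2][C:7](c2ccccn2)=[CH:3][CH2:4][C:5]1=O` from left to right, one bond has to be made, C5-C4, and none has to be broken outright. As drawn, C5-C1, C2-C7 and C3-C4 drop to single bonds, while C1-C2 and C7-C3 rise to double bonds. The step drawn here, read from left to right, is a six-electron ring closure of a dienylketene to a cyclohexa-2,4-dienone. The ring of the product has six members. C5 is the ketene carbon and carries the oxygen; its neighbour C1 bears a methyl group. C7, in the middle of the chain, bears a pyridine ring, and C4 is a methylene end. The new bond therefore joins the ketene carbon to the far end of the chain. Throughout, the bond orders are of Wiberg's kind, in the IAO basis and the charges are IAO charges, at B3LYP-D3(BJ)/def2-SVP. How close are C5 and C4 at the transition state, how far has their bond come, and what charges do these two atoms carry? The optimised structure has a C5-C4 distance of 2.24 Å at the transition state, and the closed ring has a C5-C4 distance of 1.53 Å at the product end of the path. The new bond appears as C5-C4 with a bond order of 0.25 at the transition state, and C5-C4 has made 25% of its change in bond order. The bonds drawn double in the reactant stand at C5-C1 with a bond order of 1.42, C2-C7 with a bond order of 1.48 and C3-C4 with a bond order of 1.64. The two bonds drawn single there show C1-C2 with a bond order of 1.29 and C7-C3 with a bond order of 1.20. Where between reactant and product does this structure lie? This is an early transition state, and along the path the bonds change in one stage. For the two atoms of the new bond, the calculation places 0.44 e on C5 at the reactant end of the path and -0.28 e on C4. The corresponding pair is 0.39 e on C5 at the transition state and -0.32 e on C4. How high is the climb, and where does the step end? For the energies, the level is PBE0-D3(BJ)/def2-SVP//B3LYP-D3(BJ)/def2-SVP in the gas phase and the energies are given in free energy (harmonic, 1 atm), unless something else is named; a barrier is counted from the minimum at the reactant end of the path. The calculation gives a 5.9 kcal/mol barrier in free energy (harmonic, 1 atm) above the minimum at the reactant end of the path at PBE0-D3(BJ)/def2-SVP//B3LYP-D3(BJ)/def2-SVP in the gas phase. The step closes with a reaction energy in free energy (harmonic, 1 atm) between the minima at the two ends of the path at PBE0-D3(BJ)/def2-SVP//B3LYP-D3(BJ)/def2-SVP in the gas phase that comes to -34.1 kcal/mol.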